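In `C[C:1](C)(C1CCCC1)[C:7](=[O:4])[N-:2][Br:6]>>C[C:1](C)(C1CCCC1)[N:2]=[C:7]=[O:4].[Br-:6]`, the bonds to be made and broken are C1-N2, which forms, and C1-C7 and N2-Br6, which break. The step drawn here, read from left to right, is a Hofmann rearrangement of an N-haloamide anion to an isocyanate and a halide ion. C1 carries two methyl groups and a cyclopentyl ring, and it is bonded to the carbonyl carbon C7. N2 bears the formal negative charge and Br6. In the product C1 stands on N2, and C7-N2 rises to a double bond. The drawing leaves several matters open. Does C1 reach N2 in the same event that removes Br6? How far has each of the three bonds come at the transition state, and which of them moves ahead? Where does the negative charge go?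

The calculation locates a transition state with a single imaginary frequency of 419i cm-1 and lengths of 2.26 Å for C1-N2 and 1.82 Å for C1-C7 and 2.52 Å for N2-Br6 at the transition state. The path begins with C1-C7 measuring 1.57 Å at the reactant end of the path and N2-Br6 measuring 1.97 Å, and it ends with C1-N2 measuring 1.47 Å at the product end of the path. Charges are IAO charges and bond orders are Wiberg bond orders in the IAO basis, at B3LYP-D3(BJ)/ma-def2-SVP (with p functions on hydrogen). In bond order, C1-N2 has covered 20% of the way to its product bond order at the transition state. For the breaking bonds, C1-C7 has covered 43% of the way to its product bond order, and N2-Br6 has covered 62% of the way to its product bond order. Around C7, the same structure has a bond order of 1.80 for C7-N2 and a bond order of 1.56 for C7-O4. On the question of sequence, along the path N2-Br6 changes before C1-N2, and along the path C1-N2 lags behind C1-C7. Along the path the bonds change in one stage, and this is a central transition state.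

Now the negative charge. For the departing atom, the reactant has a charge of -0.12 e on Br6 at the reactant end of the path and the transition state has a charge of -0.67 e on Br6 at the transition state. For the atom that receives C1, the corresponding values are a charge of -0.57 e on N2 at the reactant end of the path and a charge of -0.38 e on N2 at the transition state.

How high is this saddle point, and where does the step end? Unless the sentence names something else, read every energy as enthalpy at B3LYP-D3(BJ)/def2-TZVP on geometries from B3LYP-D3(BJ)/ma-def2-SVP (with p functions on hydrogen) in a conductor-like polarizable continuum model of water and every barrier as measured from the reactant at its lowest located minimum; the geometries were optimised in that medium too. The calculation gives a barrier of 10.3 kcal/mol at B3LYP-D3(BJ)/def2-TZVP//B3LYP-D3(BJ)/ma-def2-SVP (with p functions on hydrogen) in a conductor-like polarizable continuum model of water, in enthalpy, above the reactant at its lowest located minimum. For the step as a whole, the computed result is a reaction energy of -45.7 kcal/mol at B3LYP-D3(BJ)/def2-TZVP//B3LYP-D3(BJ)/ma-def2-SVP (with p functions on hydrogen) in a conductor-like polarizable continuum model of water, in enthalpy, between the separate, relaxed molecules of the two sides.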